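When I look at a cycloaddition, I check what is sitting on the carbons that have to join up, and here that takes a minute. The aldehyde `[CH2:1]=[C:9](Cl)C=O` is the same in every member. Its alkene carbon C9 carries a chlorine atom and the formyl group, and its other alkene carbon C1 is a bare methylene end. The diene is where the members part company. Take the cyclopropyl member, `[CH2:8]=[CH:3][C:5](=[CH2:7])C1CC1`: four carbons in a row, C8, C3, C5 and C7, with a ring of three carbons hanging from C5. C8 and C7 are the two methylene ends of the diene, C3 carries one hydrogen, and C5 is an inner carbon standing right next to C7.

Written out for that member, the step is `C1CC1[C:5]([CH:3]=[CH2:8])=[CH2:7].O=C[C:9](Cl)=[CH2:1]>>O=C[C@:9]1(Cl)[CH2:7][C:5](C2CC2)=[CH:3][CH2:8][CH2:1]1`. The labels mean the same thing in all nine members. Two bonds form, C8-C1 and C7-C9, and the reacting atoms make a ring of six atoms at the transition state. C3-C5 rises to a double bond. C8-C3 drops to a single bond, C5-C7 drops to a single bond, and C1-C9 drops to a single bond. The product of the methoxy member, `CO[C:5]1=[CH:3][CH2:8][CH2:1][C@:9](Cl)(C=O)[CH2:7]1`, shows where everything lands: the group stays on C5, on the new ring double bond, and C7 stands between C5 and the carbon holding chlorine and formyl.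

Only the group on C5 changes from member to member. That group sits on a ring atom of the reacting six, yet neither forming bond ends on C5 itself. Sorting the members by the atom that touches C5 gives four groups. Three put carbon there: the cyclopropyl member, the ethyl member `C=CC(=C)CC` and the methyl member `C=CC(=C)C`. Two put oxygen there: the methoxy member `C=CC(=C)OC` and the acetoxy member `C=CC(=C)OC(C)=O`. Three put a halogen atom there: the chloro member `C=CC(=C)Cl`, the fluoro member `C=CC(=C)F` and the bromo member `C=CC(=C)Br`. One puts sulfur there, with two oxygens and a methyl group on it: the methylsulfonyl member `C=CC(=C)S(C)(=O)=O`.

That leaves three things I want to know. How high is the climb for each group on C5? Does anything about the transition state move along with it? And which of the two new bonds, C8-C1 or C7-C9, has come further when the top is reached?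

Before any energy, the terms: the level is ωB97M-V/def2-TZVP//B3LYP-D3(BJ)/def2-SVP in the gas phase and the energies are given in electronic energy, unless something else is named; a barrier is counted from the separated molecules. The members are compared by their exo transition states, and the endo ones are left out. Setting a carbon group beside an oxygen group, the barrier in electronic energy above the separated molecules at ωB97M-V/def2-TZVP//B3LYP-D3(BJ)/def2-SVP in the gas phase for the cyclopropyl member, 15.8 kcal/mol, is lower than that for the methoxy member, 17.8 kcal/mol. Now a second carbon group beside a halogen atom: the barrier in electronic energy above the separated molecules at ωB97M-V/def2-TZVP//B3LYP-D3(BJ)/def2-SVP in the gas phase for the ethyl member, 16.0 kcal/mol, is lower than that for the chloro member, 17.3 kcal/mol. Two of the halogen members make a pair of their own, and the barrier in electronic energy above the separated molecules at ωB97M-V/def2-TZVP//B3LYP-D3(BJ)/def2-SVP in the gas phase for the fluoro member, 18.0 kcal/mol, and that for the bromo member, 17.2 kcal/mol, are about the same. The last carbon group, methyl, comes in with a barrier for the methyl member of 16.8 kcal/mol in electronic energy above the separated molecules at ωB97M-V/def2-TZVP//B3LYP-D3(BJ)/def2-SVP in the gas phase. The second oxygen group brings a barrier for the acetoxy member of 16.6 kcal/mol in electronic energy above the separated molecules at ωB97M-V/def2-TZVP//B3LYP-D3(BJ)/def2-SVP in the gas phase. That leaves the sulfur group, and the lowest barrier in electronic energy above the separated molecules at ωB97M-V/def2-TZVP//B3LYP-D3(BJ)/def2-SVP in the gas phase in the series is 14.5 kcal/mol, for the methylsulfonyl member. The whole series covers a range of 3.5 kcal/mol between the lowest and the highest value of the barrier in electronic energy above the separated molecules at ωB97M-V/def2-TZVP//B3LYP-D3(BJ)/def2-SVP in the gas phase in the series.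

Now the geometry, starting with the forming bond between the two unsubstituted methylene ends. Among the carbon groups, the optimised structures have C8-C1 measuring 2.04 Å at the transition state of the cyclopropyl member, C8-C1 measuring 2.02 Å at the transition state of the ethyl member and C8-C1 measuring 2.01 Å at the transition state of the methyl member. The oxygen groups give C8-C1 measuring 1.98 Å at the transition state of the methoxy member and C8-C1 measuring 2.01 Å at the transition state of the acetoxy member. The halogen atoms give C8-C1 measuring 2.02 Å at the transition state of the chloro member, C8-C1 measuring 1.99 Å at the transition state of the fluoro member and C8-C1 measuring 2.02 Å at the transition state of the bromo member. The sulfur group brings C8-C1 measuring 2.07 Å at the transition state of the methylsulfonyl member.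

Does that distance go along with the barrier here?

Among the nine members, in every pair that differs in both, the lower barrier in electronic energy above the separated molecules at ωB97M-V/def2-TZVP//B3LYP-D3(BJ)/def2-SVP in the gas phase goes with the longer C8-C1 distance at the transition state; in nine further pairs the barrier differs though that distance does not.

Next comes the progress of each new bond, and the bond orders are of Wiberg's kind, in the IAO basis, at B3LYP-D3(BJ)/def2-SVP. As for the place of the saddle point on the path, the transition state is early in all nine members. For the sulfur group, C8-C1 has made 46% of its change in bond order at the transition state of the methylsulfonyl member, while C7-C9 has made 22% of its change in bond order. For the methoxy group, C8-C1 has made 51% of its change in bond order at the transition state of the methoxy member, while C7-C9 has made 20% of its change in bond order. At the transition state of the cyclopropyl member, C8-C1 is further along than C7-C9.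

One figure remains for how evenly the two new bonds change. The carbon groups have a synchronicity of 0.59 at the transition state of the cyclopropyl member, a synchronicity of 0.58 at the transition state of the ethyl member and a synchronicity of 0.57 at the transition state of the methyl member. The oxygen groups have a synchronicity of 0.55 at the transition state of the methoxy member and a synchronicity of 0.58 at the transition state of the acetoxy member. The halogen atoms have a synchronicity of 0.59 at the transition state of the chloro member, a synchronicity of 0.55 at the transition state of the fluoro member and a synchronicity of 0.59 at the transition state of the bromo member. The sulfur group has a synchronicity of 0.64 at the transition state of the methylsulfonyl member.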